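`COC[C:1]1=[CH:8][C:5](=O)[C@H:7]1[Si](C)(C)C>>COC/[C:1]([CH:8]=[C:5]=O)=[CH:7]/[Si](C)(C)C`

`C[Si](C)(C)[C@H:7]1[C:5](=O)[CH:8]=[C:1]1C1CC1>>C[Si](C)(C)/[CH:7]=[C:1](/C1CC1)[CH:8]=[C:5]=O`

Each of the two reactions drawn here, read from left to right, is an electrocyclic ring opening of a cyclobutenone to a vinylketene.

One change separates the two structures: the group on C1 is methoxymethyl in the methoxymethyl member and cyclopropyl in the cyclopropyl member. Everything else is shared. Each reactant is a four-membered carbon ring holding one ketone and one ring double bond. Ring atoms, in turn: C1 carries the varied group and is double-bonded to C8; C8 carries a hydrogen; C5 is the carbonyl carbon; C7 carries a hydrogen and the trimethylsilyl group and is bonded to both C5 and C1. In both members the ring bond C5-C7 breaks, and no new bond forms as drawn. C1-C7 rises to a double bond, C5-C8 rises to a double bond, and C8-C1 drops to a single bond. The varied group sits on C1, which is directly next to C7, one end of the breaking bond, and C1 keeps all its neighbours. Each product is an open chain: C5 is the central carbon of a ketene and is joined to C8, and C8 is joined to C1, which carries the varied group and is double-bonded to C7, the carbon with the trimethylsilyl group.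

All barriers here are electronic energies from one level, B3LYP-D3(BJ)/def2-SVP; each structure is the one optimised in the gas phase, with the solvent model added by a single-point calculation; at 1.0 kcal/mol or less a gap counts as too close to call; both members' barriers are counted from the reactant at its lowest located minimum.

In the gas phase the calculation gives 21.7 kcal/mol for the methoxymethyl member and 21.9 kcal/mol for the cyclopropyl member; with 0.2 kcal/mol between the two, the barriers are too close to call.

In a conductor-like polarizable continuum model of acetonitrile one finds a barrier of 22.7 kcal/mol for the methoxymethyl member and of 23.8 kcal/mol for the cyclopropyl member, a gap of 1.1 kcal/mol with the methoxymethyl member as the lower.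

Set against the gas phase, the conductor-like model of acetonitrile moves the methoxymethyl member's barrier by +1.0 kcal/mol and the cyclopropyl member's by +1.9 kcal/mol; with its sign, as the cyclopropyl member's barrier less the methoxymethyl member's, the gap reads +0.2 kcal/mol and then +1.1 kcal/mol: a move of 0.9 kcal/mol.

Across 350 counted pairs of 307 reactions in this class, barriers move by 1.4 kcal/mol in the median, gaps by 0.4 kcal/mol, each taken without its sign; in eight of ten pairs the gap moves by 0.7 kcal/mol at most; 237 of the pairs have a gap that is called in the gas phase: in the conductor-like model of acetonitrile the order is kept in 213 of these, turned round in none and too close to call in 24; this pair is one of those counted.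

With a further pair of the class in view, the gap in the gas phase stands for the gap in the conductor-like model of acetonitrile, give or take 0.7 kcal/mol in eight cases of ten; a barrier by itself moves by 1.4 kcal/mol in the median, at least twice as far as a gap (0.4 kcal/mol); these numbers leave aside how near the continuum model comes to the truth.

This pair's gap moves by 0.9 kcal/mol, beyond the allowance of 0.7 kcal/mol; too close to call in the gas phase, the pair's order is called in the conductor-like model of acetonitrile: the methoxymethyl member has the lower barrier.

How often such an estimate holds was counted on some computed cases of the class; for further cases it may hold less often.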